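`O=[N+]([O-])c1ccc([C@@H:2]([CH:9]=[CH2:5])[S:6][C:8]#[N:4])cc1`

A: Start at C2 in `O=[N+]([O-])c1ccc([C@@H:2]([CH:9]=[CH2:5])[S:6][C:8]#[N:4])cc1`. It carries a para-nitrophenyl ring, one hydrogen, the vinyl group through C9, and the sulfur S6. S6 in turn carries the cyano group, with C8 bonded to N4. At the other end of the vinyl group sits the methylene end C5.

B: And the nitro group?

A: It stands on the ring, para to the ring carbon that bears C2.

B: Which bonds must change?

A: The reaction as drawn is `O=[N+]([O-])c1ccc([C@@H:2]([CH:9]=[CH2:5])[S:6][C:8]#[N:4])cc1>>O=[N+]([O-])c1ccc(/[CH:2]=[CH:9]/[CH2:5][N:4]=[C:8]=[S:6])cc1`. N4-C5 forms and S6-C2 breaks. C2-C9 rises to a double bond, C9-C5 drops to a single bond, N4-C8 drops from a triple to a double bond, and C8-S6 rises to a double bond. The sulfur ends up as the terminal atom of an isothiocyanate group.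

B: Then where do the two paths part?

A: At the double bond between C2 and C9, which comes out E or Z. Both paths make and break the bonds just named, and in each the reacting atoms form a ring of six atoms at the transition state. The E-alkene path ends at `O=[N+]([O-])c1ccc(/[CH:2]=[CH:9]/[CH2:5][N:4]=[C:8]=[S:6])cc1`. The Z-alkene path begins at `[CH2:5]=[CH:9][C@H:2]([S:6][C:8]#[N:4])c1ccc([N+](=O)[O-])cc1`, the mirror image at C2, and ends at `O=[N+]([O-])c1ccc(/C=C\CN=C=S)cc1`. The hand drawn is arbitrary, since either enantiomer of the reactant can take either path.

B: What would one have said from the structures alone?

A: The forecaster pictured the aryl group at C2 pointing away from the forming ring on the E-alkene path. It expected the aryl group to sit over the thiocyanate fragment on the Z-alkene path, and it thought that this placing would carry a real penalty. The forecaster assumed that both paths would start from the same energy, since the reactants were enantiomers. The forecaster expected that the E-alkene path would win, and it guessed a definite gap in its favour.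

B: Read every energy as electronic energy at ωB97M-V/def2-TZVP on geometries from B3LYP-D3(BJ)/def2-SVP in the gas phase unless the sentence names something else, and every barrier as measured from the reactant at its lowest located minimum. The blind forecast that the E-alkene path would have the lower barrier holds: the barrier in electronic energy above the reactant at its lowest located minimum at ωB97M-V/def2-TZVP//B3LYP-D3(BJ)/def2-SVP in the gas phase on the E-alkene path, 22.4 kcal/mol, is lower than that on the Z-alkene path, 25.7 kcal/mol. On the size of the gap, the blind forecast of 2.5 kcal/mol for the gap by which the E-alkene path would lie below the other, both barriers taken in electronic energy above the reactant at its lowest located minimum at ωB97M-V/def2-TZVP//B3LYP-D3(BJ)/def2-SVP in the gas phase, came out 0.8 kcal/mol too small, which counts as a hit.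

A: Set the two paths side by side: the barrier in electronic energy above the reactant at its lowest located minimum at ωB97M-V/def2-TZVP//B3LYP-D3(BJ)/def2-SVP in the gas phase of the Z-alkene path lies 3.3 kcal/mol above that of the E-alkene path. The E-alkene path is favoured over the Z-alkene path, of the paths computed.

B: And the two reaction energies?

A: On the product side, the reaction energy in electronic energy between the reactant and the product, each at its lowest located minimum at ωB97M-V/def2-TZVP//B3LYP-D3(BJ)/def2-SVP in the gas phase on the Z-alkene path, -6.1 kcal/mol, is higher than that on the E-alkene path, -8.9 kcal/mol.

B: Now the transition states. How far has each changing bond come?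

A: The bond orders are of Wiberg's kind, in the IAO basis, at B3LYP-D3(BJ)/def2-SVP. Along the path, the transition state is central in both paths. At the E-alkene transition state, S6-C2 is further along than N4-C5, and at the Z-alkene transition state, S6-C2 is further along than N4-C5.

B: Do the two saddle points differ in their distances and bond orders?

A: The two paths are about the same in the N4-C5 distance, the S6-C2 distance, the mean share of their change in bond order that the two forming and breaking bonds have made and the synchronicity, all at the transition state.

B: And the barriers at the level of the geometries?

A: There, the barrier in electronic energy above the reactant at its lowest located minimum at B3LYP-D3(BJ)/def2-SVP in the gas phase on the Z-alkene path, 15.4 kcal/mol, is higher than that on the E-alkene path, 12.3 kcal/mol.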